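What sits at the reacting atoms of `C[C:6]1=[C:8](c2ccc(C#N)cc2)[N:4](C)[C:1](=[O:3])[C:2]1=O>>C[C:6](/[C:8](c1ccc(C#N)cc1)=[N:4]/C)=[C:2]=O.[C-:1]#[O+:3]`?

As drawn, from left to right, this step is a loss of carbon monoxide from a pyrrole-2,3-dione to an imidoylketene.

The ring of the reactant has five members, in the order N4, C1, C2, C6, C8. N4 bears a methyl group and is bonded to C1 and C8 in the ring. C1 carries O3 as a carbonyl group. C2, its neighbour, carries a carbonyl oxygen that has no label. C6 bears a methyl group, C8 bears a phenyl ring with a cyano group in the para position, and C6 and C8 are joined by a double bond. The reactant carries no formal charges.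

Which atoms leave the ring? C1 and O3 leave as carbon monoxide, `[C-:1]#[O+:3]`. In the reactant C1 is bonded to N4, C2 and O3. In carbon monoxide it is bonded to O3 alone, by a bond drawn as triple, with a formal negative charge on C1 and a formal positive charge on O3. N4-C1 breaks and C1-C2 breaks. These are the two bonds that break, and no bond forms between atoms that were apart as drawn.

What is left of the ring? The five-membered ring is open, and the remaining atoms make up the chain `C/[N:4]=[C:8](/[C:6](C)=[C:2]=O)c1ccc(C#N)cc1`. N4-C8 rises to a double bond, C2-C6 rises to a double bond, and C6-C8 drops to a single bond. C2 now stands between two double bonds, one to C6 and one to its oxygen, which makes up the ketene end. N4 now bears its methyl group and C8 alone.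

Electronic energies in the gas phase, barriers from the reactant at its lowest located minimum; both levels on geometries from B3LYP-D3(BJ)/def2-SVP. -5.3 kcal/mol: by so much this step's barrier moves from B3LYP-D3(BJ)/def2-SVP, 50.0 kcal/mol, to B3LYP-D3(BJ)/def2-TZVP, 44.7 kcal/mol. Its class, 125 steps computed alike, has a median of -5.1 kcal/mol for that change, with eight of ten from -5.6 kcal/mol to -4.6 kcal/mol: this step lies inside that span. What to allow for on a next step of this class computed alike: 0.5 kcal/mol around the barrier at B3LYP-D3(BJ)/def2-SVP with the class's median added, as in eight of ten or more of these steps. For this step the sum is 44.9 kcal/mol and the barrier at B3LYP-D3(BJ)/def2-TZVP 44.7 kcal/mol: 0.2 kcal/mol apart, within the allowance; with nothing added the two barriers lie 5.3 kcal/mol apart; this step is one of the 125 steps counted.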